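`C[C:2](=[CH2:4])[C:6](F)=[CH2:1].C[CH:5]=[O:8]>>C[C:2]1=[C:6](F)[CH2:1][C@H:5](C)[O:8][CH2:4]1`

`C[C:2](=[CH2:4])[C:6](F)=[CH2:1].C1CC1[CH:5]=[O:8]>>C[C:2]1=[C:6](F)[CH2:1][C@@H:5](C2CC2)[O:8][CH2:4]1`

The pair shown is made of two reactions of a single class: from left to right as drawn, a hetero-Diels-Alder reaction of a diene with a heterodienophile each time.

The methyl member carries a methyl group where the cyclopropyl member carries a cyclopropyl group, and that is the single change between the two structures. The left-hand side of each reaction holds two separate molecules. One is the same diene in both reactions, with methylene ends C1 and C4, fluorine on C6 and a methyl group on C2. The other is an aldehyde, with its carbonyl group formed by C5 and O8. The right-hand side holds one molecule, a six-membered ring that runs through C1, C5, O8, C4, C2 and C6, with oxygen as its one heteroatom. Two bonds form, and they are absent on the left: C1-C5 and C4-O8. The double bonds C1-C6, C2-C4 and C5-O8 are gone, and each drops to a single bond. C6-C2, a single bond on the left, rises to a double bond. The varied group stands directly on C5, an atom whose bonds change, on both sides: on the left on the carbonyl carbon, on the right on the ring carbon between C1 and O8.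

A difference of 1.0 kcal/mol or less is too close to call; above that, the lower reaction energy is the more negative or less positive one; a reaction energy is, for both members, the difference between the separate, relaxed molecules of the two sides, left-hand side subtracted from right-hand side; the four numbers rest on the structures optimised in the gas phase; the reaction energies compared are electronic ones, from the single level B3LYP-D3(BJ)/def2-SVP.

In the gas phase the reaction energy of the methyl member is -27.7 kcal/mol and that of the cyclopropyl member -24.1 kcal/mol: a difference of 3.6 kcal/mol, and the methyl member lies lower.

In a conductor-like polarizable continuum model of toluene the methyl member shows a reaction energy of -26.2 kcal/mol, the cyclopropyl member one of -23.0 kcal/mol; the difference comes to 3.2 kcal/mol, and the lower value belongs to the methyl member.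

The cyclopropyl member's reaction energy less the methyl member's equals the energy of an exchange on paper, in which the cyclopropyl member's reaction runs forwards and the methyl member's backwards.

The methyl member's reaction energy shifts by +1.5 kcal/mol between the gas phase and the conductor-like model of toluene; the cyclopropyl member's shifts by +1.1 kcal/mol; the difference reads +3.6 kcal/mol in the gas phase and +3.2 kcal/mol in the conductor-like model of toluene and so changes by 0.4 kcal/mol.

Within the class (479 counted pairs from 470 reactions), one reaction energy shifts by 1.1 kcal/mol and a pair's difference by 0.3 kcal/mol (median sizes); in eight pairs out of ten the difference changes by 0.7 kcal/mol at most; for the 337 pairs that can be ranked in the gas phase, the ranking in the conductor-like model of toluene is the same in 324, reversed in none and too close to call in 13; this pair is part of that count.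

For one more pair from the class, the difference in the gas phase is kept as the estimate in the conductor-like model of toluene, with 0.7 kcal/mol either way covering eight cases out of ten; the lower member stays the lower in 324 of 337 pairs that can be ranked; one reaction energy alone shifts by 1.1 kcal/mol in the median, at least double the 0.3 kcal/mol of a difference; agreement between the two settings is counted; the accuracy of the continuum model is a separate matter.

This pair: a change of 0.4 kcal/mol in the difference, within the 0.7 kcal/mol that covers eight pairs in ten; the ranking is the same both times: the methyl member lies lower in the gas phase and in the conductor-like model of toluene.

How often such an estimate holds was counted on some computed cases of the class; for further cases it may hold less often.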